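`C[Si](C)(C)Oc1ccc(-[c:8]2[n:2][s:3][c:7](=O)[o:6]2)s1`

The bonds that have to break are C8-O6 and S3-C7, in the step `C[Si](C)(C)Oc1ccc(-[c:8]2[n:2][s:3][c:7](=O)[o:6]2)s1>>C[Si](C)(C)Oc1ccc([C:8]#[N+:2][S-:3])s1.O=[C:7]=[O:6]`.

As drawn, from left to right, this step is a loss of carbon dioxide from a 1,3,4-oxathiazol-2-one to a nitrile sulfide.

What is the molecule on the left? It holds two five-membered rings, a thiophene and a heterocycle, joined by one carbon-carbon bond. The atoms of the heterocycle are, in ring order, C8, N2, S3, C7 and O6, with O6 bonded to C8 as well.

What sits at the reacting atoms? C8 bears the thiophene ring, through a thiophene carbon next to the thiophene sulfur. C7 carries a carbonyl oxygen outside the ring, beside its ring bonds to S3 and O6. The other carbon next to the thiophene sulfur bears an oxygen, and that oxygen carries a trimethylsilyl group.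

What stands on the right? There are two molecules. One is carbon dioxide, made of C7, O6 and the carbonyl oxygen. The other is the nitrile sulfide, an open chain on the thiophene ring: the ring bears C8, C8 is bonded to N2, and N2 is bonded to S3, the end of the chain. N2 carries a formal positive charge and S3 a formal negative charge, and the molecule as a whole is neutral.

What is new on the product side? No pair of atoms is bonded there that was unbonded on the left. C8-N2 is a double bond in the heterocycle, written with localised bonds, and a triple bond in the nitrile sulfide. C7-O6 is a single bond in the heterocycle and a double bond in carbon dioxide.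

By reaction energy is meant the difference between the separate, relaxed molecules of the two sides; electronic energies in the gas phase are used throughout; the two levels differ in how the energy is computed, not in the structures: the geometries are those of B3LYP-D3(BJ)/def2-SVP. From M06-2X/def2-TZVP to ωB97M-V/def2-TZVP this step's reaction energy goes from 17.1 kcal/mol to 22.0 kcal/mol; the shift is +4.9 kcal/mol. Within the class, over 261 counted steps, the median shift is +4.7 kcal/mol, with eight of ten between +4.4 kcal/mol and +5.0 kcal/mol; this step, one of those counted, lies inside that span. On a further step of the class, its reaction energy at M06-2X/def2-TZVP plus 4.7 kcal/mol stands for the one at ωB97M-V/def2-TZVP, with a margin of 0.3 kcal/mol, that span's farthest reach from its median; that margin is on the change of level alone. Worked on this step, 17.1 kcal/mol plus 4.7 kcal/mol makes 21.8 kcal/mol; at ωB97M-V/def2-TZVP the calculation gives 22.0 kcal/mol; the two values lie 0.2 kcal/mol apart, inside the margin.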